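The furan ring of `CCOc1cc[c:5](-[c:2]2[n:8][o:1][c:9](=O)[o:6]2)o1` has two carbons beside its ring oxygen. One bears an ethoxy group; the other, C5, bears C2. C2 belongs to a second ring of five atoms, in which it is bonded to N8 and O6. N8 is joined to O1, O1 to C9, and C9, which also carries a carbonyl oxygen, closes the ring through O6.

The step as drawn is `CCOc1cc[c:5](-[c:2]2[n:8][o:1][c:9](=O)[o:6]2)o1>>CCOc1cc[c:5]([N:8]=[C:2]=[O:6])o1.O=[C:9]=[O:1]`. The step drawn here, read from left to right, is a loss of carbon dioxide from a dioxazolone to an isocyanate (the Lossen type). Reading the two sides atom by atom, C5-N8 forms, while C5-C2, N8-O1 and C9-O6 break. C2-O6 rises to a double bond in the isocyanate, and O1-C9 rises to a double bond in carbon dioxide. The ethoxy group stays where it is, and C5 ends up bonded to nitrogen.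

The saddle point and the minima on both sides were optimised at B3LYP-D3(BJ)/def2-SVP, and every other level is a single point on those structures. How high does the saddle point stand at that level, and what does each of the others give for it? Unless the sentence names something else, read every energy as electronic energy at B3LYP-D3(BJ)/def2-SVP in the gas phase and every barrier as measured from the reactant at its lowest located minimum. For this step, one set of structures, the saddle point and the minima on both sides as optimised at B3LYP-D3(BJ)/def2-SVP, gives a barrier in electronic energy above the reactant at its lowest located minimum in the gas phase of 37.8 kcal/mol at B3LYP-D3(BJ)/def2-SVP, 36.7 kcal/mol at B3LYP/6-31G(d), 36.1 kcal/mol at B3LYP-D3(BJ)/6-31G(d), 41.9 kcal/mol at PBE0-D3(BJ)/def2-TZVP, 45.6 kcal/mol at ωB97X-D/def2-SVP and 42.9 kcal/mol at ωB97X-D/def2-TZVP.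

What separates the two ends of the step? Starting from the level of the structures, the loss of carbon dioxide carries a reaction energy that comes to -39.9 kcal/mol between the separate, relaxed molecules of the two sides, in electronic energy at B3LYP-D3(BJ)/def2-SVP in the gas phase. Next comes a reaction energy that comes to -37.0 kcal/mol between the separate, relaxed molecules of the two sides, in electronic energy at B3LYP/6-31G(d)//B3LYP-D3(BJ)/def2-SVP in the gas phase. The same two sides then show a reaction energy that comes to -34.4 kcal/mol between the separate, relaxed molecules of the two sides, in electronic energy at B3LYP-D3(BJ)/6-31G(d)//B3LYP-D3(BJ)/def2-SVP in the gas phase. After that stands a reaction energy that comes to -35.2 kcal/mol between the separate, relaxed molecules of the two sides, in electronic energy at PBE0-D3(BJ)/def2-TZVP//B3LYP-D3(BJ)/def2-SVP in the gas phase. The step then has a reaction energy that comes to -39.7 kcal/mol between the separate, relaxed molecules of the two sides, in electronic energy at ωB97X-D/def2-SVP//B3LYP-D3(BJ)/def2-SVP in the gas phase. The row of reaction energies closes with a reaction energy that comes to -41.6 kcal/mol between the separate, relaxed molecules of the two sides, in electronic energy at ωB97X-D/def2-TZVP//B3LYP-D3(BJ)/def2-SVP in the gas phase.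

How far does the barrier at each level stand from the one at the level of the structures? The levels come in the same order as before. To begin, going from B3LYP-D3(BJ)/def2-SVP to B3LYP/6-31G(d)//B3LYP-D3(BJ)/def2-SVP, in electronic energy in the gas phase, lowers the barrier, counted from the reactant at its lowest located minimum, by 1.1 kcal/mol. For the next one, going from B3LYP-D3(BJ)/def2-SVP to B3LYP-D3(BJ)/6-31G(d)//B3LYP-D3(BJ)/def2-SVP, in electronic energy in the gas phase, lowers the barrier, counted from the reactant at its lowest located minimum, by 1.7 kcal/mol. Turning to the third, going from B3LYP-D3(BJ)/def2-SVP to PBE0-D3(BJ)/def2-TZVP//B3LYP-D3(BJ)/def2-SVP, in electronic energy in the gas phase, raises the barrier, counted from the reactant at its lowest located minimum, by 4.1 kcal/mol. The fourth comparison concerns the same saddle point again: going from B3LYP-D3(BJ)/def2-SVP to ωB97X-D/def2-SVP//B3LYP-D3(BJ)/def2-SVP, in electronic energy in the gas phase, raises the barrier, counted from the reactant at its lowest located minimum, by 7.8 kcal/mol. Finally, going from B3LYP-D3(BJ)/def2-SVP to ωB97X-D/def2-TZVP//B3LYP-D3(BJ)/def2-SVP, in electronic energy in the gas phase, raises the barrier, counted from the reactant at its lowest located minimum, by 5.1 kcal/mol.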